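Student: How close can somebody come to this transition state who has only the drawn structures to go on?

The forecaster could see the reactant `[H]/N=[C:7](/[O:3][CH:8]=C)[N:5](N)O` and the two products, `N=[C:7]=[O:3]` and `C=[CH:8][N:5](N)O`. It was also told which bonds change. It could see nothing of the calculation, neither a length nor an energy. Read the drawing with me. In the reactant C7 carries both O3 and N5, and O3 carries the vinyl carbon C8. In the products C8 sits on N5, and C7 keeps O3 in a molecule of its own. So N5-C8 forms, while C8-O3 breaks and N5-C7 breaks. The four labelled atoms C7, O3, C8 and N5 make up the ring of four atoms at the transition state.

Now to the reasoning toward the barrier. The forecaster reasoned that a ring this small would be costly to build. It also thought that replacing one heteroatom by another at a vinylic carbon should be hard in itself, and that the neighbouring double bond would give limited help. The lone pair on N5 was thought to be weakened by its conjugation with the neighbouring imine group and by the hydroxy group. From all this the forecaster expected a demanding climb.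

On the geometry, the forecaster argued that the departing three-atom fragment should be a good leaving unit. It therefore expected N5-C7 to be strongly stretched at the saddle point. It pictured C8 as handed from O3 to N5 and expected C8-O3 to be clearly elongated as well. With both breaking bonds stretched and the new bond only partly made, the forecaster judged that the transition state would be central.

The RGD1 data set gives the saddle point and the energies: electronic energies at B3LYP-D3/TZVP in the gas phase, each side as the set optimised it, each molecule on its own. Ours, on the set's geometries, are the bond orders (Wiberg, IAO basis) and the IAO charges, at B3LYP-D3(BJ)/def2-SVP. The set assigned the saddle point to this reaction with a trained classifier, and it reports no path followed from it at a DFT level.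

Take the geometry bond by bond. The bond between the vinyl carbon and the oxygen comes out as C8-O3 measuring 1.79 Å at the transition state. The forecast of 1.90 Å for C8-O3 is 0.11 Å longer than the calculated value and counts as a hit. The new bond across the ring appears as N5-C8 measuring 1.79 Å. Next comes the bond to the imidate carbon, and the optimised saddle point has N5-C7 measuring 1.52 Å. For that bond, the forecast of 1.95 Å for N5-C7 is 0.43 Å longer than the calculated value.

The bond orders speak to the same three bonds: the bond order of C8-O3 at the transition state, 0.50, is smaller than that of N5-C7, 0.80. As shares of the change, N5-C8 has made 49% of its change in bond order at the transition state, and C8-O3 has made 50% of its change in bond order. For the third bond, N5-C7 has made 26% of its change in bond order. Over the whole set, the three forming and breaking bonds have made 42% of their change in bond order on average. As to where the saddle point stands between the two sides, the blind forecast that the transition state would be central holds: the transition state is central.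

That leaves the energies. The calculation yields a -8.9 kcal/mol reaction energy. For the way back there is a reverse barrier of 63.6 kcal/mol above the separate products. In the forward direction the computed result is a barrier above the reactant that comes to 54.7 kcal/mol. On this height, the blind forecast of 60.0 kcal/mol for the barrier lies 5.3 kcal/mol over the calculated value.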